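`C1CC1/[CH:6]=[CH:4]/[CH:7]=[CH2:1].O=[N+]([O-])[CH:3]=[CH2:2]`

Start with the ring of atoms in which the bonds change: C1, C7, C4, C6, C2 and C3, six atoms that form a ring at the saddle point, in the exo arrangement. Where do they come from? Four belong to `C1CC1/[CH:6]=[CH:4]/[CH:7]=[CH2:1]`, a chain of C1, C7, C4 and C6 that carries a cyclopropyl group on C6. Two belong to `O=[N+]([O-])[CH:3]=[CH2:2]`, where C3 bears the nitro group and C2 is the methylene end. You can read the changes off the drawn structures. C1-C3 forms and C6-C2 forms. C1-C7, C4-C6 and C3-C2 each drop to a single bond, and C7-C4 rises to a double bond. What comes out is `O=[N+]([O-])[C@@H:3]1[CH2:1][CH:7]=[CH:4][C@@H:6](C2CC2)[CH2:2]1`, a cyclohexene with the nitro group on C3 and the cyclopropyl group on C6.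

Now to the energies, and you need a convention for them: barriers are counted from the separated molecules; unless something else is named they are given in electronic energy, in the gas phase, at B3LYP-D3(BJ)/def2-SVP. The saddle point and the minima on both sides were optimised at B3LYP-D3(BJ)/def2-SVP, and each other level is a single point on those structures. Two questions are open. What does the move to each other level do to the barrier? And how high is the barrier at each of the three?

Take the shifts before anything else, one basis set after the other. You find that in electronic energy in the gas phase, the change from B3LYP-D3(BJ)/def2-SVP to M06-2X/6-311+G(d,p)//B3LYP-D3(BJ)/def2-SVP raises the barrier, counted from the separated molecules, by 3.1 kcal/mol. What about the second one? There, in electronic energy in the gas phase, the change from B3LYP-D3(BJ)/def2-SVP to M06-2X/def2-TZVP//B3LYP-D3(BJ)/def2-SVP raises the barrier, counted from the separated molecules, by 5.3 kcal/mol.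

With the shifts in hand, you can set down the barriers themselves in the same order of levels: the barrier in electronic energy above the separated molecules in the gas phase, always with the saddle point and the minima on both sides as optimised at B3LYP-D3(BJ)/def2-SVP, comes to 8.5 kcal/mol at B3LYP-D3(BJ)/def2-SVP, 11.5 kcal/mol at M06-2X/6-311+G(d,p) and 13.7 kcal/mol at M06-2X/def2-TZVP.

The reaction energies remain, again level by level. At the geometry's own level the calculation finds a -47.8 kcal/mol reaction energy in electronic energy between the separate, relaxed molecules of the two sides at B3LYP-D3(BJ)/def2-SVP in the gas phase. Next comes a -49.8 kcal/mol reaction energy in electronic energy between the separate, relaxed molecules of the two sides at M06-2X/6-311+G(d,p)//B3LYP-D3(BJ)/def2-SVP in the gas phase. The third entry is a -46.6 kcal/mol reaction energy in electronic energy between the separate, relaxed molecules of the two sides at M06-2X/def2-TZVP//B3LYP-D3(BJ)/def2-SVP in the gas phase.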